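`C[C@H:8]1[CH:2]=[C:3](c2cccc(Cl)c2)[CH2:1][S:9]1(=O)=O`

The bonds to be made and broken, C8-S9, C1-S9, C8-C2, C3-C1 and C2-C3, are the five bonds of the ring in `C[C@H:8]1[CH:2]=[C:3](c2cccc(Cl)c2)[CH2:1][S:9]1(=O)=O>>C/[CH:8]=[CH:2]/[C:3](c1cccc(Cl)c1)=[CH2:1].O=[S:9]=O`. The step drawn here, read from left to right, is a cheletropic loss of sulfur dioxide from a 3-sulfolene to a diene.

The reactant is a five-membered cyclic sulfone. Its ring runs from S9 to C8, on to C2 and C3, then to C1 and back to S9. S9 carries two oxygen atoms, each joined to it by a double bond, and both stay on S9 in the product. The one carbon-carbon double bond of the ring lies between C2 and C3.

Two bonds break in this step: C8-S9 breaks and C1-S9 breaks. These are the two links from sulfur to carbon, so the ring opens and S9 leaves with its two oxygen atoms. The four carbons stay joined as a chain. C8-C2 rises to a double bond. C3-C1 rises to a double bond. C2-C3 drops to a single bond. Every pair of atoms bonded in the diene is already bonded in the ring, and the changes in the carbon chain are changes of bond order.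

The atoms that react bear different groups. C8, one of the two carbons on sulfur, carries a methyl group and one hydrogen, and it is a stereocentre as drawn. C1, the other carbon on sulfur, is a methylene group with two hydrogens and no further substituent. C2 carries one hydrogen. C3 carries a phenyl ring with a chlorine atom in the meta position relative to the bond to C3. C3 is bonded to C1, so the aryl group stands next to the methylene carbon and two bonds away from C8.

In the diene, C8 is the methyl-bearing end of a double bond drawn trans, and it is a stereocentre no longer. C1 is the terminal methylene end, and the aryl group sits on the inner carbon C3. The second product is sulfur dioxide, with S9 as its central atom.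

A bond's progress is the share made of its change in Wiberg bond order from end to end of the path; the energies, electronic, in the gas phase, at B3LYP-D3(BJ)/def2-SVP, count from the minimum at the reactant end of the path. 19.7 kcal/mol is the barrier, +1.2 kcal/mol the reaction energy. The saddle point has C8-S9 at 2.45 Å (bond order 0.27) and C1-S9 at 2.14 Å (bond order 0.45). On the mean the two breaking bonds have come 53% of their way at the saddle point; the 408 steps of its class computed alike show a median of 54%, eight of ten between 50% and 58%: this step lies inside that span. Cut in two at their median reaction energy, +1.1 kcal/mol, these steps stand so: the half with the lower reaction energies has its saddle points at a median of 54%, the other half at 55%: within a point of each other: in this class the two halves do not part; this step is of the half with the higher reaction energies. Its class beside two others computed alike, in the order of their median reaction energies; each gives that median and the median of how far the bonds have come at the saddle points: 274 steps of the kind a retro-Diels-Alder loss of dinitrogen from a 3,6-dihydropyridazine to a diene: -31.5 kcal/mol, 38%; 45 steps of the kind a 1,3-dipolar cycloaddition of an azimine to an alkene: -26.9 kcal/mol, 39%; this step's own class, 408 steps: +1.1 kcal/mol, 54%. Within 4 points of the median of this step's class: there lie eight of ten or more of its steps, and so much a next step of the class has to allow for. This step's barrier is better taken from ωB97M-V/def2-TZVP, which on the same geometries gives 32.4 kcal/mol. For steps of this kind ωB97M-V/def2-TZVP puts the reaction energy about 13 kcal/mol higher than B3LYP-D3(BJ)/def2-SVP does, which would make it about +14 kcal/mol for this step. At ωB97M-V/def2-TZVP the median reaction energy for this step's class would be about +14 kcal/mol in place of +1.1 kcal/mol.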